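In `CC(C)C[C:2]1=[C:1](Cl)[CH2:6][S:7](=O)(=O)[CH2:4]1>>CC(C)C[C:2]([C:1](Cl)=[CH2:6])=[CH2:4].O=[S:7]=O`, the atoms C1 and C2 carry a chlorine atom and an isobutyl group respectively, and S7, flanked by the methylene carbons C4 and C6, carries two oxygen atoms. The step drawn here, read from left to right, is a cheletropic loss of sulfur dioxide from a 3-sulfolene to a diene. The reactant is a five-membered ring of four carbons and one sulfur, with one carbon-carbon double bond inside the ring. The product side holds two separate molecules: an open-chain diene and sulfur dioxide, a neutral molecule built around S7. Two bonds break, C6-S7 and C4-S7, and both belong to S7. Between atoms that are apart in the reactant, no new bond forms. What is new on the product side lies in the carbon skeleton: C6-C1 rises to a double bond, C2-C4 rises to a double bond, and C1-C2 drops to a single bond. The chain of the diene runs C6, C1, C2, C4, with the two methylene carbons at its ends and the carbons bearing chlorine and isobutyl in its interior. The geometries come from B3LYP-D3(BJ)/def2-SVP and stay the same at both levels; each reaction energy is taken between the separate, relaxed molecules of the two sides; the energies are electronic, in the gas phase. From B3LYP/def2-SVP to B3LYP-D3(BJ)/def2-SVP this step's reaction energy goes from 3.3 kcal/mol to 10.8 kcal/mol: the reaction energy shifts by +7.5 kcal/mol. For this class (493 counted steps), shifts run from +6.3 kcal/mol to +10.1 kcal/mol in eight cases of ten, with a median of +7.6 kcal/mol; among those counted, this step lies inside that span. For a further step in this class, the class's rule gives that step's reaction energy at B3LYP-D3(BJ)/def2-SVP as the one at B3LYP/def2-SVP plus 7.6 kcal/mol, give or take 2.5 kcal/mol, that span's farthest reach from its median; such a margin covers the move from one level to the other and says nothing of the error left at the second. On this step: 3.3 kcal/mol plus 7.6 kcal/mol gives 10.9 kcal/mol, where B3LYP-D3(BJ)/def2-SVP gives 10.8 kcal/mol; the two values lie 0.1 kcal/mol apart, inside the margin. With the geometries unchanged, a better level, ωB97M-V/def2-TZVP, gives this step a reaction energy of +19.0 kcal/mol.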